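Here is the drawing: `COC(=O)[CH:2]=[N+:3]=[N-:9].C1COC([C:8]#[CH:5])O1>>COC(=O)[C@@H:2]1[N:3]=[N:9][CH:5]=[C:8]1C1OCCO1`. I read the reacting atoms one by one. C2 carries the ester group and one hydrogen, and it is double-bonded to N3. N9 stands at the end of that chain. C8 is an alkyne carbon and carries the acetal ring. C5 is the other alkyne carbon, the terminal one, with only a hydrogen on it.

What has to change? Two bonds form: C2-C8 and N9-C5. A ring of five atoms closes. C2-N3 drops to a single bond, and C8-C5 drops to a double bond. C2 stays in the new ring with its ester group and its hydrogen.

As drawn, from left to right, this step is a 1,3-dipolar cycloaddition of a diazo compound to an alkyne.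

What would the structures alone suggest? The forecaster reasoned that the ester on C2 would lower the frontier orbital energies of the dipole. The forecaster judged the alkyne only weakly activated by its acetal. It concluded that the orbital match would be moderate, and it inferred a barrier to suit. The forecaster expected two pi bonds to be traded for two sigma bonds. It therefore expected a strongly downhill reaction.

Now I need a convention. I fix it: the setting, unless another is named: electronic energy, ωB97M-V/def2-TZVP//B3LYP-D3(BJ)/def2-SVP, the gas phase, with a barrier measured from the complex of the two partners. How high is the climb? The calculation gives a 21.6 kcal/mol barrier in electronic energy above the complex of the two partners at ωB97M-V/def2-TZVP//B3LYP-D3(BJ)/def2-SVP in the gas phase. The blind forecast of 18.0 kcal/mol for the barrier in electronic energy above the complex of the two partners at ωB97M-V/def2-TZVP//B3LYP-D3(BJ)/def2-SVP in the gas phase was 3.6 kcal/mol too low.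

I leave the bare electronic energy one kind at a time. Zero-point energy comes in, and I get a 22.0 kcal/mol barrier in electronic energy with zero-point energy above the complex of the two partners at ωB97M-V/def2-TZVP//B3LYP-D3(BJ)/def2-SVP in the gas phase. Enthalpy brings a 20.8 kcal/mol barrier in enthalpy above the complex of the two partners at ωB97M-V/def2-TZVP//B3LYP-D3(BJ)/def2-SVP in the gas phase. Harmonic free energy brings a 26.9 kcal/mol barrier in free energy (harmonic, 1 atm) above the complex of the two partners at ωB97M-V/def2-TZVP//B3LYP-D3(BJ)/def2-SVP in the gas phase. On the other standard state I read a 26.9 kcal/mol barrier in free energy (harmonic, 1 M) above the complex of the two partners at ωB97M-V/def2-TZVP//B3LYP-D3(BJ)/def2-SVP in the gas phase.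

Soft vibrations need a word. The treatment of low modes after Grimme gives each vibration an entropy between that of a harmonic oscillator and that of a free rotor, closer to the rotor the softer the vibration, while zero-point energy and enthalpy stay harmonic. With that treatment I get a 24.6 kcal/mol barrier in free energy (low modes after Grimme, 1 atm) above the complex of the two partners at ωB97M-V/def2-TZVP//B3LYP-D3(BJ)/def2-SVP in the gas phase. The other standard state then gives a 24.6 kcal/mol barrier in free energy (low modes after Grimme, 1 M) above the complex of the two partners at ωB97M-V/def2-TZVP//B3LYP-D3(BJ)/def2-SVP in the gas phase.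

Next I keep the structures fixed and change the level. One set of structures, the saddle point and the minima on both sides as optimised at B3LYP-D3(BJ)/def2-SVP, gives a barrier in electronic energy above the complex of the two partners in the gas phase of 18.6 kcal/mol at B3LYP-D3(BJ)/def2-SVP, 17.5 kcal/mol at PBE0-D3(BJ)/def2-SVP, 19.1 kcal/mol at PBE0-D3(BJ)/def2-TZVP, 22.3 kcal/mol at ωB97X-D/6-311+G(d,p) and 21.6 kcal/mol at ωB97M-V/def2-TZVP. I take the shifts one at a time. With B3LYP-D3(BJ)/def2-SVP as the reference, PBE0-D3(BJ)/def2-SVP//B3LYP-D3(BJ)/def2-SVP gives a barrier, counted from the complex of the two partners, that is 1.1 kcal/mol lower, in electronic energy in the gas phase. Next, with B3LYP-D3(BJ)/def2-SVP as the reference, PBE0-D3(BJ)/def2-TZVP//B3LYP-D3(BJ)/def2-SVP moves the barrier, counted from the complex of the two partners, by no more than 0.5 kcal/mol, in electronic energy in the gas phase: the two values count as about the same. Then, with B3LYP-D3(BJ)/def2-SVP as the reference, ωB97X-D/6-311+G(d,p)//B3LYP-D3(BJ)/def2-SVP gives a barrier, counted from the complex of the two partners, that is 3.7 kcal/mol higher, in electronic energy in the gas phase.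

Where does the step lead? I note a reaction energy that comes to -44.0 kcal/mol in electronic energy between the minima at the two ends of the path at B3LYP-D3(BJ)/def2-SVP in the gas phase. I also find a reaction energy that comes to -46.9 kcal/mol in electronic energy between the minima at the two ends of the path at ωB97M-V/def2-TZVP//B3LYP-D3(BJ)/def2-SVP in the gas phase. The blind forecast of -42.0 kcal/mol for the reaction energy in electronic energy between the minima at the two ends of the path at ωB97M-V/def2-TZVP//B3LYP-D3(BJ)/def2-SVP in the gas phase was 4.9 kcal/mol too high.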